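`CC(C)(C)[N:6]=[N+:7]=[N-:3].N#C[C:9](C#N)=[CH2:2]`

Two bonds have to be made in this step, N6-C9 and N3-C2: `CC(C)(C)[N:6]=[N+:7]=[N-:3].N#C[C:9](C#N)=[CH2:2]>>CC(C)(C)[N:6]1[N:7]=[N:3][CH2:2][C:9]1(C#N)C#N`. No bond on the drawing has to be broken outright, yet C9-C2 drops to a single bond, and N6-N7 drops to a single bond as well. Look at the product and you see what the two new bonds build: N6, N7, N3, C2 and C9 now stand in a ring of five atoms, with both cyano groups on C9 and the tert-butyl group on N6. The step drawn here, read from left to right, is a 1,3-dipolar cycloaddition of an azide to an alkene.

So how high is the climb over this saddle point? And when somebody quotes "the barrier", which number do they mean? One saddle point can be quoted in several ways, all of them correct, so let us go through them in turn. Start with the convention: energies are given in electronic energy at ωB97M-V/def2-TZVP//B3LYP-D3(BJ)/def2-SVP in the gas phase and a barrier is counted from the separated molecules, unless something else is named. On that footing the saddle point carries a barrier of 16.2 kcal/mol at ωB97M-V/def2-TZVP//B3LYP-D3(BJ)/def2-SVP in the gas phase, in electronic energy, above the separated molecules.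

Now bring in the zero-point energy. What do you read then? You read a barrier of 17.4 kcal/mol at ωB97M-V/def2-TZVP//B3LYP-D3(BJ)/def2-SVP in the gas phase, in electronic energy with zero-point energy, above the separated molecules. And enthalpy? Here the calculation has a barrier of 16.9 kcal/mol at ωB97M-V/def2-TZVP//B3LYP-D3(BJ)/def2-SVP in the gas phase, in enthalpy, above the separated molecules. Going from electronic energy to enthalpy at B3LYP-D3(BJ)/def2-SVP in the gas phase moves the barrier, counted from the separated molecules, by 0.7 kcal/mol: the two values count as about the same.

What do you see when you pass to free energy? The saddle point now carries a barrier of 30.2 kcal/mol at ωB97M-V/def2-TZVP//B3LYP-D3(BJ)/def2-SVP in the gas phase, in free energy (harmonic, 1 atm), above the separated molecules. Going from electronic energy to free energy (harmonic, 1 atm) at B3LYP-D3(BJ)/def2-SVP in the gas phase raises the barrier, counted from the separated molecules, by 14.0 kcal/mol. How do the low modes enter? They get their own treatment in the next number, a barrier of 30.7 kcal/mol at ωB97M-V/def2-TZVP//B3LYP-D3(BJ)/def2-SVP in the gas phase, in free energy (low modes after Grimme, 1 atm), above the separated molecules.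

One choice remains. The standard state of a free energy for dissolved molecules is the fixed concentration at which each species is taken to stand when that free energy is quoted. Switch to it and the harmonic treatment gives a barrier of 28.3 kcal/mol at ωB97M-V/def2-TZVP//B3LYP-D3(BJ)/def2-SVP in the gas phase, in free energy (harmonic, 1 M), above the separated molecules. The treatment of low modes on that same standard state gives a barrier of 28.8 kcal/mol at ωB97M-V/def2-TZVP//B3LYP-D3(BJ)/def2-SVP in the gas phase, in free energy (low modes after Grimme, 1 M), above the separated molecules.

Where does the step lead, then? The path shows a -15.9 kcal/mol reaction energy at ωB97M-V/def2-TZVP//B3LYP-D3(BJ)/def2-SVP in the gas phase, in electronic energy, between the minima at the two ends of the path. The step shows a -9.5 kcal/mol reaction energy at B3LYP-D3(BJ)/def2-SVP in the gas phase, in electronic energy, between the minima at the two ends of the path.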